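Let us start with what sits where on the ring, and put the whole step on the board: `CN(C)C(=O)[C:8]1=[C:6](Cl)[CH2:4][C:7](=[O:3])[CH2:1]1>>CN(C)C(=O)[C:8]([C:6](Cl)=[CH2:4])=[CH2:1].[C-:7]#[O+:3]`. On the left we have a five-membered ring with a ketone in it. C7 is the carbonyl carbon and carries O3. Its two ring neighbours, C1 and C4, are methylene carbons, each bearing only hydrogens besides its ring bonds. Next to C4 stands C6, which bears the chlorine. Next to C1 stands C8, which bears the dimethylamide group. C6 and C8 share the ring double bond, and that puts the chlorine and the amide on neighbouring carbons.

As drawn, from left to right, this step is a cheletropic loss of carbon monoxide from a cyclic ketone to a diene.

Now we read the arrow. C4-C7 breaks and C1-C7 breaks, and C7 leaves with O3 as carbon monoxide on the right. What stays behind is an open chain of four carbons, C1, C8, C6 and C4, with the chlorine and the amide where they were. In that chain C4-C6 rises to a double bond, C8-C1 rises to a double bond, and C6-C8 drops to a single bond, while in the carbon monoxide C7-O3 rises to a triple bond. So much for the drawing. Let us go through what a forecaster made of these structures with no number to hand.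

The forecaster judged the step to be one concerted fragmentation. It would run through a single transition state, with no intermediate on the way. The forecaster reasoned that the overall energy change should be close to thermoneutral or mildly endothermic. That should place the transition state centrally, with both breaking bonds stretched and the new pi bonds still unformed. The forecaster thought the substituents would make the two cleavages unequal. Stretching C4-C7 would put spin and charge density on C4 and C8, and the amide on C8 should spread that density well. Stretching C1-C7 would put the density on C1 and C6, where the chlorine should offer weaker help. C4-C7 should therefore run ahead, and C1-C7 should follow within the same transition state. For the barrier, the forecaster reasoned that two sigma bonds must break at the saddle point with little compensation. It expected the amide and the chlorine to bring the barrier down a little through the same conjugation.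

With that on the board we walk the path from the reactant end. Energies are given in electronic energy at B3LYP-D3(BJ)/def2-SVP in the gas phase, unless something else is named, and a barrier is counted from the minimum at the reactant end of the path. Charges are IAO charges and bond orders are Wiberg bond orders in the IAO basis. The atoms to watch are C1, C4 and C7, and the two bonds that tie the carbonyl carbon into the ring.

2% into the stretch of the path in which the bonds change, the electronic energy at B3LYP-D3(BJ)/def2-SVP in the gas phase stands at 17.4 kcal/mol above the minimum at the reactant end of the path; C4-C7 is 1.62 Å long (bond order 0.88), C1-C7 is 1.56 Å long (0.93).

We stay with the same two bonds and step along the path.

50% into that stretch the energy stands at 53.7 kcal/mol; C4-C7 is 2.17 Å long (bond order 0.40), C1-C7 is 2.03 Å long (0.48). At 50% of that stretch the path is not yet at its end: the energy there lies 23.5 kcal/mol above the minimum at the product end of the path. Across the step we have a reaction energy in electronic energy between the minima at the two ends of the path at B3LYP-D3(BJ)/def2-SVP in the gas phase that comes to 30.2 kcal/mol. At this level, and between these minima, the step is more endothermic than the forecaster expected.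

Where does the transition state lie? The transition state lies at 54% of the stretch of the path in which the bonds change. As to its place, the blind forecast that the transition state would be central holds: judged by how far the bond changes have come, the transition state is central.

How high is that saddle point? The calculation gives a 54.0 kcal/mol barrier in electronic energy above the minimum at the reactant end of the path at B3LYP-D3(BJ)/def2-SVP in the gas phase. Beside it stands a 55.8 kcal/mol barrier in electronic energy above the minimum at the reactant end of the path at ωB97M-V/def2-TZVP//B3LYP-D3(BJ)/def2-SVP in the gas phase. For the height, the blind forecast of 44.0 kcal/mol for the barrier in electronic energy above the minimum at the reactant end of the path at B3LYP-D3(BJ)/def2-SVP in the gas phase lies 10.0 kcal/mol under the calculated value.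

How many stages does the path have? The blind forecast that the path would run in one stage holds: the path has a single stage.

Do the two breaking bonds change together or one after the other? C4-C7 reaches half of its change at 45% of the stretch of the path in which the bonds change, and C1-C7 reaches half of its change at 50% of that stretch. On the sequence, the blind forecast that C4-C7 would change before C1-C7 along the path has the numbers leaning in its favour: they put C4-C7 ahead, though not by enough on every measure for a firm call.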